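`C[C:4]1=[CH:6][CH2:3][CH:9]=[C:7](c2ccco2)[CH2:8]1`

Look at the ring of the reactant and count six carbons. Two of them are saturated, C8 and C3, and each holds a hydrogen that will leave: H8 on C8, H3 on C3. What sits next to them? C8 stands between C4, which carries the methyl group, and C7, which carries the furan ring. C3 stands between C6 and C9, and each of those bears a plain hydrogen. Here is the whole step, with its reacting atoms labelled: `C[C:4]1=[CH:6][CH2:3][CH:9]=[C:7](c2ccco2)[CH2:8]1>>C[c:4]1[cH:6][cH:3][cH:9][c:7](-c2ccco2)[cH:8]1.[H][H]`. As drawn, from left to right, this step is a loss of dihydrogen from a cyclohexa-1,4-diene to an arene.

Now read the bonds. C8-H8 and H3-C3 break, and H3-H8 forms, so the two hydrogens leave as one molecule, `[H][H]`, and the ring remains as `Cc1cccc(-c2ccco2)c1`, still carrying both groups.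

What is open? How high is the barrier of this step? From which point do you count it? What happens to the number when you change the level of theory, and what happens when you place a continuum around the molecule? And where does the step end in energy?

Before any number, fix the convention: barriers are counted from the reactant at its lowest located minimum; unless something else is named they are given in electronic energy, in the gas phase, at ωB97M-V/def2-TZVP//B3LYP-D3(BJ)/def2-SVP. How high, then? The calculation gives a 51.9 kcal/mol barrier in electronic energy above the reactant at its lowest located minimum at ωB97M-V/def2-TZVP//B3LYP-D3(BJ)/def2-SVP in the gas phase.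

Is there another place to start the count? Yes: the path has a starting point of its own, and from it you read a 50.4 kcal/mol barrier in electronic energy above the minimum at the reactant end of the path at ωB97M-V/def2-TZVP//B3LYP-D3(BJ)/def2-SVP in the gas phase.

Now hold the structures still and ask what each level gives. On the geometries optimised at B3LYP-D3(BJ)/def2-SVP, the saddle point's and those of the minima on both sides, the barrier in electronic energy above the reactant at its lowest located minimum in the gas phase comes to 48.1 kcal/mol at B3LYP-D3(BJ)/def2-SVP, 52.8 kcal/mol at M06-2X/6-311+G(d,p), 53.0 kcal/mol at M06-2X/def2-TZVP, 48.2 kcal/mol at PBE0-D3(BJ)/def2-TZVP and 51.9 kcal/mol at ωB97M-V/def2-TZVP.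

What does each change do, set against the geometry's own level? Take the shifts one at a time. In electronic energy in the gas phase, the change from B3LYP-D3(BJ)/def2-SVP to M06-2X/6-311+G(d,p)//B3LYP-D3(BJ)/def2-SVP raises the barrier, counted from the reactant at its lowest located minimum, by 4.7 kcal/mol. Next, in electronic energy in the gas phase, the change from B3LYP-D3(BJ)/def2-SVP to M06-2X/def2-TZVP//B3LYP-D3(BJ)/def2-SVP raises the barrier, counted from the reactant at its lowest located minimum, by 4.9 kcal/mol. Finally, in electronic energy in the gas phase, the change from B3LYP-D3(BJ)/def2-SVP to PBE0-D3(BJ)/def2-TZVP//B3LYP-D3(BJ)/def2-SVP moves the barrier, counted from the reactant at its lowest located minimum, by 0.1 kcal/mol, which counts as about the same.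

Last comes the medium. Does a continuum shift the barrier? Two models and two solvents make four cases. Here is the one solvent: going from the gas phase to a conductor-like polarizable continuum model of acetonitrile at B3LYP-D3(BJ)/def2-SVP, in electronic energy, moves the barrier, counted from the reactant at its lowest located minimum, by 0.3 kcal/mol, which counts as about the same, and going from the gas phase to the SMD (solvation model based on density) continuum model of acetonitrile at B3LYP-D3(BJ)/def2-SVP, in electronic energy, moves the barrier, counted from the reactant at its lowest located minimum, by 0.0 kcal/mol, which counts as about the same. And here is the other: going from the gas phase to a conductor-like polarizable continuum model of toluene at B3LYP-D3(BJ)/def2-SVP, in electronic energy, moves the barrier, counted from the reactant at its lowest located minimum, by 0.2 kcal/mol, which counts as about the same, and going from the gas phase to the SMD (solvation model based on density) continuum model of toluene at B3LYP-D3(BJ)/def2-SVP, in electronic energy, moves the barrier, counted from the reactant at its lowest located minimum, by 0.2 kcal/mol, which counts as about the same.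

Where does the step lead? The step has a 0.9 kcal/mol reaction energy in electronic energy between the minima at the two ends of the path at ωB97M-V/def2-TZVP//B3LYP-D3(BJ)/def2-SVP in the gas phase. It also has a -1.7 kcal/mol reaction energy in electronic energy between the minima at the two ends of the path at B3LYP-D3(BJ)/def2-SVP in the gas phase.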